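In `O=[C:4]=[CH:8]C(F)(F)F.FC(F)(F)C=[C:6]=[O:1]>>O=[C:4]1[C@@H:8](C(F)(F)F)/[C:6](=C/C(F)(F)F)[O:1]1`, a trifluoromethyl group sits on the end carbon of each ketene, right next to the carbon that bears the ketene oxygen, and one hydrogen shares that end carbon with it. The step drawn here, read from left to right, is a [2+2] cycloaddition of two ketenes to a 4-alkylidene beta-lactone (the diketene type). The left side holds two molecules of one compound, trifluoromethyl ketene, `O=C=CC(F)(F)F`, and the labels tell them apart. In one molecule, C4 is the central ketene carbon and C8 is its end carbon. In the other, C6 is the central ketene carbon, O1 is its oxygen, and its end carbon has no label. The right side holds a single molecule, `O=[C:4]1[O:1]/[C:6](=C\C(F)(F)F)[C@@H:8]1C(F)(F)F`, with a four-membered ring. The ring atoms are C4, C8, C6 and O1. C8-C6 is a new bond, and C4-O1 is the new bond that closes the ring. C8-C4 drops to a single bond, and C6-O1 drops to a single bond. On the product side, C4 carries a carbonyl oxygen outside the ring, and C6 carries a double bond out of the ring to the unlabelled carbon. C8 is a stereocentre as drawn, with its hydrogen and its trifluoromethyl group attached. A reaction energy is the difference between the separate, relaxed molecules of the two sides; the two levels differ in how the energy is computed, not in the structures: the geometries are those of B3LYP-D3(BJ)/def2-SVP; electronic energies in the gas phase are used throughout. From B3LYP-D3(BJ)/def2-SVP to B3LYP-D3(BJ)/def2-TZVP this step's reaction energy goes from -25.4 kcal/mol to -17.9 kcal/mol; that is a shift of +7.5 kcal/mol. For this class (134 counted steps), the median shift is +6.4 kcal/mol, with eight of ten between +5.9 kcal/mol and +7.2 kcal/mol; this step is among those counted and lies over that span. For a further step of this class, add 6.4 kcal/mol to its reaction energy at B3LYP-D3(BJ)/def2-SVP to estimate the one at B3LYP-D3(BJ)/def2-TZVP, usually to within 0.8 kcal/mol, that span's farthest reach from its median; the margin tells how well the one level can stand in for the other in this class, not how accurate either is. Worked on this step, -25.4 kcal/mol plus 6.4 kcal/mol makes -19.0 kcal/mol; the calculation at B3LYP-D3(BJ)/def2-TZVP has -17.9 kcal/mol; the difference, 1.1 kcal/mol, is outside the margin.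

How often such an estimate holds was counted on some computed cases of the class; for further cases it may hold less often.

This step's reaction energy is better taken from ωB97M-V/def2-TZVP, which on the same geometries gives -24.2 kcal/mol.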